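Take the ring `O=c1o[cH:6][cH:7][cH:8][c:5]1C(F)(F)F` as drawn, and you see the trifluoromethyl group on C5 and the ring oxygen on C6. Its partner in the hydrogen member is `C#C`, and in the 4-nitrophenyl member it is `C#Cc1ccc([N+](=O)[O-])cc1`. Here is the reaction of the hydrogen member: `O=c1o[cH:6][cH:7][cH:8][c:5]1C(F)(F)F.[CH:9]#[CH:1]>>O=C1O[C@H:6]2[CH:7]=[CH:8][C@:5]1(C(F)(F)F)[CH:9]=[CH:1]2`. Two bonds form, C5-C9 and C6-C1.

Where does the change sit? Directly on C9, an atom that gains a bond, and C9 bonds to C5, the carbon that bears the trifluoromethyl group.

What should the aryl ring do? The forecaster reasoned that the ring would be electron-poor and that bare acetylene would be a poor partner for it. Conjugation with the nitrophenyl ring would bring the frontier orbitals of the alkyne closer to those of the pyrone. The nitro group should pull those alkyne orbitals further down. The aryl group on C9 should meet the trifluoromethyl group on C5 as that bond forms, and the forecaster expected this to cancel part of the electronic gain. The forecaster concluded that the 4-nitrophenyl member would have the lower barrier by a moderate margin.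

Energies are given in electronic energy at ωB97M-V/def2-TZVP//B3LYP-D3(BJ)/def2-SVP in the gas phase, unless something else is named, and a barrier is counted from the separated molecules. On the order of the two members, the blind forecast that the 4-nitrophenyl member would have the lower barrier does not hold: the barrier in electronic energy above the separated molecules at ωB97M-V/def2-TZVP//B3LYP-D3(BJ)/def2-SVP in the gas phase for the 4-nitrophenyl member, 23.6 kcal/mol, is higher than that for the hydrogen member, 22.2 kcal/mol. The blind forecast of 3.0 kcal/mol for the gap by which the 4-nitrophenyl member would lie below the other, both barriers taken in electronic energy above the separated molecules at ωB97M-V/def2-TZVP//B3LYP-D3(BJ)/def2-SVP in the gas phase, came out 4.4 kcal/mol too large. From the hydrogen member to the 4-nitrophenyl member, the barrier in electronic energy above the separated molecules at ωB97M-V/def2-TZVP//B3LYP-D3(BJ)/def2-SVP in the gas phase of the 4-nitrophenyl member lies 1.4 kcal/mol above that of the hydrogen member.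

Now look at the two transition states. The new group stands on C9. The next bond to ask about is C5-C9. C5-C9 at the transition state of the hydrogen member, 2.30 Å, is shorter than that bond at the transition state of the 4-nitrophenyl member, 2.85 Å. What of the bond from C1 to C6? C6-C1 at the transition state of the 4-nitrophenyl member, 1.89 Å, is shorter than that bond at the transition state of the hydrogen member, 2.14 Å.

Compare the two bonds inside each member. C5-C9 at the transition state of the hydrogen member, 2.30 Å, is longer than C6-C1, 2.14 Å. The bond orders are of Wiberg's kind, in the IAO basis and the charges are IAO charges, at B3LYP-D3(BJ)/def2-SVP. At the transition state of the 4-nitrophenyl member, C6-C1 is further along than C5-C9. As for the place on the path, the transition state is early in both members.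

What charge sits on C9, the atom that carries the change? The charge on C9 at the transition state of the 4-nitrophenyl member, 0.04 e, is more positive than that at the transition state of the hydrogen member, -0.16 e. At the two atoms of the bond to C1, the two members are about the same in the charge on C6 and the charge on C1, all at the transition state.

Where does the step end? The reaction energy in electronic energy between the separate, relaxed molecules of the two sides at ωB97M-V/def2-TZVP//B3LYP-D3(BJ)/def2-SVP in the gas phase for the hydrogen member, -40.6 kcal/mol, is lower than that for the 4-nitrophenyl member, -36.2 kcal/mol.

And what do you get with the functional used for the geometries? The barrier in electronic energy above the separated molecules at B3LYP-D3(BJ)/def2-SVP in the gas phase for the 4-nitrophenyl member, 15.3 kcal/mol, is lower than that for the hydrogen member, 17.9 kcal/mol.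

Does the barrier go along with the C5-C9 distance at the transition state here?

In this pair the lower barrier in electronic energy above the separated molecules at ωB97M-V/def2-TZVP//B3LYP-D3(BJ)/def2-SVP in the gas phase goes with the shorter C5-C9 distance at the transition state.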